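Which groups sit on or next to the reacting atoms of `C/[N:2]=[N+:6](\C)[N-:1]C(=O)C(F)(F)F.CO/[CH:9]=[CH:4]/C>>CO[C@H:9]1[N:1](C(=O)C(F)(F)F)[N:6](C)[N:2](C)[C@@H:4]1C`? In the chain of three nitrogens, N2 carries a methyl group and is drawn with a double bond to N6. N6 carries another methyl group and the formal positive charge. N1 carries the formal negative charge and a trifluoroacetyl group: the carbonyl carbon of that group is bonded to N1, and the trifluoromethyl group sits on this carbonyl carbon. In the alkene, C9 carries a methoxy group and one hydrogen, and C4 carries a methyl group and one hydrogen. The methoxy and methyl groups are drawn trans across C4-C9.

Which molecules meet here? The azimine `C/N=[N+](\C)[N-]C(=O)C(F)(F)F` meets the alkene `C/C=C/OC`.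

As drawn, from left to right, this step is a 1,3-dipolar cycloaddition of an azimine to an alkene.

Which atoms become joined? Two bonds form, N2-C4 and N1-C9. The new bond N2-C4 links the methyl-bearing end of the nitrogen chain to the methyl-bearing alkene carbon. The new bond N1-C9 links the acylated nitrogen to the carbon that bears the methoxy group.

What becomes of the bonds already present? N2-N6 drops to a single bond, and C4-C9 drops to a single bond. N6-N1 is drawn as a single bond on both sides of the reaction. Nothing is drawn as breaking, and the formal charges on N6 and N1 are gone from the drawn product.

What does the product carry, and where? In `CO[C@@H:9]1[C@@H:4](C)[N:2](C)[N:6](C)[N:1]1C(=O)C(F)(F)F`, the atoms C9, N1, N6, N2 and C4 are closed into a ring. Every group stays on the atom that bore it: the methoxy group on C9, the trifluoroacetyl group on N1, a methyl group on each of N6 and N2, and a methyl group on C4. C9 and C4 are each drawn as stereocentres, with one hydrogen apiece.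

What shape do the reacting atoms take at the saddle point? There they form a ring of five atoms, endo. Endo and exo go by the alkene's methyl group here, and not by its ether group.

How far have N2-C4 and N1-C9 come at that point, and where does this step stand among its like?

How far a bond has come means the share that it has made of its change in Wiberg bond order between the path's two ends; energies are electronic, at B3LYP-D3(BJ)/def2-SVP, in the gas phase, counted from the complex of the two partners. The barrier comes to 15.5 kcal/mol, the reaction energy to -26.3 kcal/mol. The saddle point has N2-C4 at 2.05 Å (bond order 0.43) and N1-C9 at 2.37 Å (bond order 0.23).

At the saddle point the two forming bonds have come 35% of their way on the mean; its class, 45 steps computed alike, has a median of 39%, with eight of ten from 35% to 41%: this step lies at the lower edge of that span, within a point of its end. Cut in two at their median reaction energy, -26.9 kcal/mol, these steps part so: the more downhill half has its saddle points at a median of 38%, the other half at 40%: in this class the bonds have come less far at the saddle points of the more downhill steps; this step is of the less downhill half. Its class beside two others computed alike, in the order of their median reaction energies; each gives that median and the median of how far the bonds have come at the saddle points: a 1,3-dipolar cycloaddition of a nitrile sulfide to an alkene, 410 steps: -33.6 kcal/mol, 27%; this step's class, 45 steps: -26.9 kcal/mol, 39%; a loss of carbon monoxide from a pyrrole-2,3-dione to an imidoylketene, 49 steps: +39.7 kcal/mol, 75%. On a next step of this step's class allow for 4 points to either side of the class's median: eight of ten or more of its steps lie within that; less far the more downhill that next step is. At the more reliable ωB97M-V/def2-TZVP the median reaction energy for the 1,3-dipolar cycloaddition of a nitrile sulfide to an alkene would be about -44 kcal/mol in place of -33.6 kcal/mol. At ωB97M-V/def2-TZVP the median reaction energy for the loss of carbon monoxide from a pyrrole-2,3-dione to an imidoylketene would be about +31 kcal/mol in place of +39.7 kcal/mol.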